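Notes to self on this step: `N#Cc1cccc([C:8]2=[C:1](C(F)(F)F)[CH2:5][C:2](=[O:3])[CH2:7]2)c1>>N#Cc1cccc([C:8]([C:1](C(F)(F)F)=[CH2:5])=[CH2:7])c1.[C-:2]#[O+:3]`.

On seeing these structures the forecaster thought that C2 would leave with its oxygen as carbon monoxide, with both ring bonds to C2 going in one event.

Reading the drawing: the five-membered ring runs through C8, C1, C5, C2 and C7, with a double bond between C8 and C1 and the carbonyl at C2 between the methylene carbons C5 and C7. C1 bears the trifluoromethyl group, and C8 bears an aryl ring with a cyano group on it. Going to the right side, C5-C2 and C7-C2 break, C5-C1 and C8-C7 rise to double bonds, and C1-C8 drops to a single bond.

As drawn, from left to right, this step is a cheletropic loss of carbon monoxide from a cyclic ketone to a diene.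

Barrier, as the forecaster saw it. The forecaster reasoned that two ring bonds would have to stretch a long way before the diene conjugation and the carbon-oxygen triple bond paid anything back. The forecaster argued that the aryl group would conjugate with the forming diene and that the trifluoromethyl group would slightly weaken the adjacent ring bond. The barrier should therefore sit somewhat below that of the parent system, in the forecaster's view.

Geometry next. The forecaster pictured the carbonyl leaving on a tilted path, so the two breaking bonds should differ at the transition state. The forecaster mistakenly reasoned that the aryl group on C8 could delocalize the character building at C7, but C8 is the middle carbon of the C7-C8-C1 allyl unit, so a charge or radical at C7 would spread to C1 and not into the aryl group. The forecaster concluded that C7-C2 should be the more advanced and longer bond, and that C5-C2 should lag and stay the shorter one.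

Position of the transition state. The forecaster judged that the reaction should be only mildly endothermic and that the bonds should be stretched but not fully broken, so the transition state should be central.

Now the energies. Unless something else is named, an energy here is an electronic energy at ωB97M-V/def2-TZVP on geometries from B3LYP-D3(BJ)/def2-SVP in the gas phase, and a barrier is counted from the reactant at its lowest located minimum. For the overall balance, the calculation has a reaction energy of 25.4 kcal/mol in electronic energy between the separate, relaxed molecules of the two sides at ωB97M-V/def2-TZVP//B3LYP-D3(BJ)/def2-SVP in the gas phase. The climb to the transition state comes out as a 55.9 kcal/mol barrier in electronic energy above the reactant at its lowest located minimum at ωB97M-V/def2-TZVP//B3LYP-D3(BJ)/def2-SVP in the gas phase. The blind forecast of 47.0 kcal/mol for the barrier in electronic energy above the reactant at its lowest located minimum at ωB97M-V/def2-TZVP//B3LYP-D3(BJ)/def2-SVP in the gas phase was 8.9 kcal/mol too low.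

On to the ring bonds to C2. The starting structure has C5-C2 at 1.53 Å at the reactant end of the path and C7-C2 at 1.53 Å. The optimised saddle structure has C5-C2 at 2.12 Å at the transition state. The forecast of 2.05 Å for C5-C2 was 0.07 Å too short, which counts as a hit. Its partner on the other side of C2 comes out as C7-C2 at 2.13 Å. The forecast of 2.25 Å for C7-C2 was 0.12 Å too long, which counts as a hit.

Then the electronic side of the same structure. The charges are IAO charges and the bond orders are of Wiberg's kind, in the IAO basis, at B3LYP-D3(BJ)/def2-SVP. The two ring bonds carry C5-C2 with a bond order of 0.40 at the transition state and C7-C2 with a bond order of 0.40. The forming diene has C5-C1 with a bond order of 1.41 and C8-C7 with a bond order of 1.41, with C1-C8 with a bond order of 1.34 in the middle. The departing carbon monoxide has C2-O3 with a bond order of 2.28. As for the carbonyl carbon itself, the calculation has 0.39 e on C2 at the reactant end of the path and 0.22 e on C2 at the transition state.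

How far have the bonds come? C5-C2 has made 58% of its change in bond order, and C7-C2 has made 59% of its change in bond order. Along the path C7-C2 and C5-C2 change together, and the calculation gives a synchronicity of 0.99 at the transition state. The path has a single stage. The blind forecast that the transition state would be central holds: the transition state is central.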